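What has to happen between the two molecules in `C[C:6]#[C:3]C.c1ccc2c(c1)O[B:7]([Br:8])O2>>C/[C:6](=[C:3](\C)[Br:8])[B:7]1Oc2ccccc2O1`, and how high is the barrier to it?

Two bonds have to be made, C6-B7 and C3-Br8, and one has to be broken, B7-Br8. The step drawn here, read from left to right, is a haloboration of an alkyne, boron and the halogen adding to one side over four centres. The alkyne is `C[C:6]#[C:3]C`, a chain of four carbons with the triple bond C6-C3 in its middle. Each of C6 and C3 carries one methyl group, and neither bears a hydrogen. The boron partner is `[Br:8][B:7]1Oc2ccccc2O1`. Its B7 has three bonds as drawn, one to Br8 and one to each of two oxygens. Each oxygen is also bonded to one carbon of a benzene ring, and those two ring carbons are neighbours, which closes a five-membered ring of B7, two oxygens and two carbons, fused to the benzene ring. Neither reactant carries a formal charge. In the product, `C/[C:3]([Br:8])=[C:6](\C)[B:7]1Oc2ccccc2O1`, C6-C3 drops to a double bond. C6 now bears B7 and its methyl group, C3 bears Br8 and its methyl group, and B7 carries C6 in place of Br8, beside its two oxygens. As drawn, B7 and Br8 stand on the same side of the double bond.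

The two barriers are taken from the separated molecules; one level serves throughout, B3LYP-D3(BJ)/def2-SVP, for geometries and harmonic frequencies too; free energies are for ideal gases at 1 atm each, 298.15 K; in this class two molecules meet at the saddle point. Zero-point energy, thermal enthalpy and entropy all change on the way up; the first two changes, and minus the temperature times the third, make the electronic barrier a free energy of activation. This step's barrier is 18.1 kcal/mol in electronic energy and 30.6 kcal/mol in free energy: a correction of +12.5 kcal/mol. Taken alone the entropy term amounts to +12.7 kcal/mol; joining two freely moving molecules into one unit at the saddle point trades translation and rotation for vibration. In the 59 steps counted for this class the median correction is +12.3 kcal/mol, four in five from +10.4 kcal/mol to +13.9 kcal/mol; this step's correction lies inside that range. The rule to carry over: electronic barrier plus 12.3 kcal/mol gives the barrier in free energy, within 1.9 kcal/mol for at least four in five counted steps. Applied here the rule yields 30.4 kcal/mol, the calculation 30.6 kcal/mol; that leaves 0.2 kcal/mol, which is inside the margin.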